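`COC[C:6](=[C:5]=[O:1])[C:7](C)=[O:8].C[C:3]#[CH:2]>>COC[c:6]1[c:5](=[O:1])[cH:2][c:3](C)[o:8][c:7]1C`

`C[C:7](=[O:8])[C:6](c1ccccn1)=[C:5]=[O:1].C[C:3]#[CH:2]>>C[c:7]1[o:8][c:3](C)[cH:2][c:5](=[O:1])[c:6]1-c1ccccn1`

Read from left to right, both reactions drawn here are of one class: each is a [4+2] cycloaddition of an alpha-oxoketene with an alkyne to a 4H-pyran-4-one.

One change between the two drawings: the group on C6. The methoxymethyl member has a methylene there, carrying a methoxy oxygen; the 2-pyridyl member has a pyridine ring, attached through the ring carbon next to the ring nitrogen. The rest of the two drawings is identical. In each oxoketene, C6 is double-bonded to the ketene carbon C5, and C5 is double-bonded to O1. C6 also carries an acetyl group, with C7 as its carbonyl carbon and O8 as its oxygen. The four-atom unit that reacts is O8, C7, C6, C5. The partner in both members is propyne, with its methyl on C3 and its terminal hydrogen on C2.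

Same bond changes for both members. Two bonds form: O8-C3 and C5-C2. No bond breaks outright. C6-C5 drops to a single bond, C7-C6 rises to a double bond, O8-C7 drops to a single bond, and the triple bond C3-C2 ends as a double bond.

Position of the varied group: C6 is an end of neither new bond, but it is bonded directly to C5, which is an end of C5-C2. C6 is also bonded directly to C7.

Each product has a ring of six atoms, five carbons and one oxygen. Around that ring, O1 is the ketone oxygen on C5, C2 keeps its hydrogen, C3 and C7 each carry a methyl, and C6 carries the varied group.

One set of geometries, from the gas phase, serves both media; a gap is called only where it is larger than 1.0 kcal/mol; the kind of energy and the level stay the same throughout: electronic energy, at B3LYP-D3(BJ)/def2-SVP; both members' barriers are counted from the separated molecules.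

The barriers in the gas phase are 13.4 kcal/mol for the methoxymethyl member and 17.3 kcal/mol for the 2-pyridyl member; the gap is 3.9 kcal/mol, and the lower barrier is the methoxymethyl member's.

In a conductor-like polarizable continuum model of acetonitrile one finds a barrier of 15.7 kcal/mol for the methoxymethyl member and of 18.5 kcal/mol for the 2-pyridyl member; the gap is 2.8 kcal/mol, and the lower barrier is the methoxymethyl member's.

Between the gas phase and the conductor-like model of acetonitrile the two barriers move by +2.3 kcal/mol (the methoxymethyl member) and +1.2 kcal/mol (the 2-pyridyl member): the gap (the 2-pyridyl member's barrier less the methoxymethyl member's) goes from +3.9 kcal/mol to +2.8 kcal/mol and so moves by 1.1 kcal/mol.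

Over 299 counted pairs, made of 216 reactions of this class, barriers move by 2.6 kcal/mol in the median, gaps by 0.4 kcal/mol, each taken without its sign; in eight of ten pairs the gap moves by 0.7 kcal/mol at most; the order that is called in the gas phase, in 196 pairs, stands in the conductor-like model of acetonitrile in 170, is turned round in 2 and is too close to call in 24; the count takes in this pair too.

Where a further pair of the class comes in, carry the gap over from the gas phase to the conductor-like model of acetonitrile unchanged and allow 0.7 kcal/mol, which covers eight cases of ten; against a gap's 0.4 kcal/mol, a barrier's own median move is 2.6 kcal/mol: twice as much or more; the 0.7 kcal/mol comes from the spread of the gaps' moves and says nothing of the error of the continuum model.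

This pair's own move of the gap, 1.1 kcal/mol, lies beyond the 0.7 kcal/mol that covers eight cases of ten; the pair's order holds: the methoxymethyl member has the lower barrier in the gas phase and in the conductor-like model of acetonitrile.

How often such an estimate holds was counted on some computed cases of the class; for further cases it may hold less often.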